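What could the forecaster see? Only the drawn structures, the list of bonds that change, and the questions asked. It had no geometry of the saddle point and no energy. I put myself in the same seat and read the reaction: `C[CH2:4][CH2:9][C@@:2](N)(O)[CH:7]=O>>N[C:2](O)=[CH2:9].C[CH2:4][CH:7]=O`.

I read the reactant, `C[CH2:4][CH2:9][C@@:2](N)(O)[CH:7]=O`. C2 carries an amino group, a hydroxy group, the formyl carbon C7 and the chain carbon C9. C9 is bonded to C4, and C4 carries a methyl group. Now the products, `N[C:2](O)=[CH2:9]` and `C[CH2:4][CH:7]=O`. C4-C7 forms. C2-C7 breaks. C9-C4 breaks. C2-C9 rises to a double bond. The four reacting atoms C7, C2, C9 and C4 make a ring of four at the transition state. That much I commit to.

Now the reasoning of the forecast. The forecaster pictured a four-centre shift of a carbon group across a saturated framework, and it thought such a shift would be electronically unfavourable. The forecaster reasoned that the amino and hydroxy groups on C2 would help, since their lone pairs should steady positive character on C2 as C2-C7 stretches. The forecaster judged that this help would be limited, because it thought neither the formyl carbon nor C4 would carry charge well. The barrier was expected to lie above the range of ordinary pericyclic chemistry. The forecaster argued that two bonds break and only one forms, so the transition state should be balanced between the two sides. It expected the forming C4-C7 and the breaking C9-C4 to stand at stretched distances, with C4-C7 guessed as the slightly longer of the two.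

Next I need to know whose numbers I am about to read.

The RGD1 data set reports no path followed from this saddle point at a DFT level; it assigned the saddle point to this reaction with a trained classifier. The saddle point and the energies are the set's: electronic energies at B3LYP-D3/TZVP in the gas phase, each side as the set optimised it, each molecule on its own. Ours, at B3LYP-D3(BJ)/def2-SVP on the set's geometries, are the bond orders (Wiberg, IAO basis) and the IAO charges.

I take the geometry of the ring. The saddle point shows lengths of 2.01 Å for C4-C7 and 1.72 Å for C2-C7 and 2.34 Å for C9-C4 at the transition state. The guess that C4-C7 would be slightly longer than C9-C4 does not hold: C4-C7 is the shorter of the two. Then the bond orders: the calculation gives a C4-C7 bond order of 0.48, a C2-C7 bond order of 0.60 and a C9-C4 bond order of 0.28. The fourth edge of the ring has a C2-C9 bond order of 1.15. On how far the breaking bonds have come: C9-C4 has made 72% of its change in bond order, and C2-C7 has made 35% of its change in bond order. On the new bond: C4-C7 has made 47% of its change in bond order. For the ring as a whole, the three forming and breaking bonds have made 51% of their change in bond order on average.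

Where does the charge sit? The calculation puts 0.28 e on C2 and -0.28 e on C4.

Now the energies. The calculation gives a barrier of 88.6 kcal/mol above the reactant. For the step as a whole it gives a reaction energy that comes to 17.4 kcal/mol. The way back has a 71.2 kcal/mol reverse barrier above the separate products.

I go item by item. On the position of the saddle point: the blind forecast that the transition state would be central holds: the saddle point is central. On the forming bond: the blind forecast of 2.15 Å for C4-C7 at the transition state came out 0.14 Å too long, which counts as a hit. On the breaking chain bond: the forecast of 2.10 Å for C9-C4 came out 0.24 Å too short. On the height: the blind forecast of 68.0 kcal/mol for the barrier came out 20.6 kcal/mol too low.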